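`N[C:8](=O)[OH:9].CO[CH:5]=[CH2:7]`

Two bonds have to be made, C7-C8 and C5-O9, and one bond, C8-O9, has to be broken. The partners are `N[C:8](=O)[OH:9]` and `CO[CH:5]=[CH2:7]`, and the product is `CO[CH:5]([OH:9])[CH2:7][C:8](N)=O`.

What does that mean for the two molecules? In the acid partner the hydroxyl oxygen O9 is bonded to the carbonyl carbon C8, which also carries the amino group. In the vinyl ether the carbon C5 bears the methoxy group and is doubly bonded to the methylene end C7. In the product O9 sits on C5 as a hydroxyl group, and C8 with its amino group and its carbonyl oxygen is attached to C7. The bond C5-C7 drops to a single bond.

What shape does the saddle point take? The four reacting atoms C5, C7, C8 and O9 form a ring of four atoms at the transition state.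

Where do the geometries come from? The saddle point and the minima on both sides were optimised at B3LYP-D3(BJ)/def2-SVP in the gas phase, and every other level named below is a single point on those structures. For the energies one convention applies: barriers are counted from the separated molecules; unless something else is named they are given in electronic energy, in the gas phase, at B3LYP-D3(BJ)/def2-SVP.

How high is the barrier at the geometry's own level? Here the calculation finds a barrier of 54.7 kcal/mol in electronic energy above the separated molecules at B3LYP-D3(BJ)/def2-SVP in the gas phase.

What does the same functional and basis set give when the name lacks the dispersion term? The single points yield a barrier of 59.7 kcal/mol in electronic energy above the separated molecules at B3LYP/def2-SVP//B3LYP-D3(BJ)/def2-SVP in the gas phase.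

What do the two levels with the other basis set give? One of them returns a barrier of 58.9 kcal/mol in electronic energy above the separated molecules at M06-2X/def2-TZVP//B3LYP-D3(BJ)/def2-SVP in the gas phase. The other returns a barrier of 56.0 kcal/mol in electronic energy above the separated molecules at ωB97M-V/def2-TZVP//B3LYP-D3(BJ)/def2-SVP in the gas phase.

How does each of these stand against the geometry's own level? Taking the levels in the same order, set against B3LYP-D3(BJ)/def2-SVP, B3LYP/def2-SVP//B3LYP-D3(BJ)/def2-SVP raises the barrier, counted from the separated molecules, by 5.0 kcal/mol, both in electronic energy in the gas phase.

Next, set against B3LYP-D3(BJ)/def2-SVP, M06-2X/def2-TZVP//B3LYP-D3(BJ)/def2-SVP raises the barrier, counted from the separated molecules, by 4.2 kcal/mol, both in electronic energy in the gas phase.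

Finally, set against B3LYP-D3(BJ)/def2-SVP, ωB97M-V/def2-TZVP//B3LYP-D3(BJ)/def2-SVP raises the barrier, counted from the separated molecules, by 1.2 kcal/mol, both in electronic energy in the gas phase.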